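`CC(C)[N:9]=[N+:4]=[N-:8].C[C:6]#[C:2]Br`

Notes to self, azide plus bromoalkyne. Start with the groups. The azide is a chain of three nitrogens, N9, N4 and N8, and an isopropyl group sits on N9, at one end of the chain. N8, at the other end, carries no group at all. N9-N4 and N4-N8 are both drawn as double bonds, with the formal plus charge on N4 and the formal minus charge on N8. The other molecule is a short alkyne: C2-C6 is drawn as a triple bond, C6 carries a methyl group and C2 carries a bromine atom. The whole step as drawn: `CC(C)[N:9]=[N+:4]=[N-:8].C[C:6]#[C:2]Br>>CC(C)[n:9]1[n:4][n:8][c:6](C)[c:2]1Br`.

Now read the product against that. N9 is bonded to C2, and N8 is bonded to C6. So the nitrogen with the isopropyl group stands beside the carbon with the bromine, and the bare end nitrogen stands beside the carbon with the methyl group. Two bonds form, N9-C2 and N8-C6, and both belong to the same step. Every atom of the two molecules stays in the product. The product is a triazole, a five-membered ring that runs N9, N4, N8, C6, C2 and back to N9. At the saddle point the reacting atoms form a ring of five atoms.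

Each number in a solvent rests on single points at the gas-phase geometries, in electronic energy at B3LYP-D3(BJ)/def2-SVP, and is set against the gas phase; the barrier is counted from the complex of the two partners; up to 0.5 kcal/mol counts as about the same. The calculation gives a barrier of 19.7 kcal/mol in the gas phase. With the conductor-like model, acetonitrile raises the barrier by 1.0 kcal/mol; toluene raises it by 0.6 kcal/mol. With SMD, acetonitrile raises the barrier by 0.3 kcal/mol; toluene lowers it by 0.2 kcal/mol: both count as about the same as in the gas phase. The bromine atom remains on C2 throughout the step, and the methyl group remains on C6. Between the conductor-like model and SMD the barrier differs most for toluene: by 0.8 kcal/mol, SMD's being the lower. By charge is meant the IAO charge. The labelled atoms are the three azide nitrogens N9, N4 and N8 and the two alkyne carbons C2 and C6; at them the new bonds N9-C2 and N8-C6 form, and N9-N4, N4-N8 and C2-C6 become bonds of the ring. Signs aside, the labelled atoms bear 0.27 e less charge at the transition state than at the reactant end of the path. In every 100 steps computed alike whose labelled atoms bear over 0.10 e less charge, signs aside, at the transition state, acetonitrile in the conductor-like model lowers the barrier in 31, raises it in 33 and leaves it about the same in 36: this step belongs to the 33 with the higher barrier; in SMD acetonitrile leaves this step's barrier about the same.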